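Student: In `N[CH:1]([N:3]=O)[CH2:8][CH3:9]>>N[CH:1]=[CH2:8].O=[N:3][CH3:9]`, how does one molecule come apart into two, and in what sequence do the bonds go?

Tutor: Let us read the drawing of `N[CH:1]([N:3]=O)[CH2:8][CH3:9]` with care. C1 is the crowded centre of the story in terms of attachments: it carries an amino group, one hydrogen, the nitroso nitrogen N3 and the methylene carbon C8. C8 in turn holds the terminal methyl carbon C9. N3 is doubly bonded to oxygen and has C1 as its only other neighbour.

Now the products. In `N[CH:1]=[CH2:8]` the amino group still stands on C1, and C1 is drawn with a double bond to C8. In `O=[N:3][CH3:9]` the methyl carbon C9 is attached to N3. So the methyl group has to move from carbon to nitrogen. C9-N3 forms, C8-C9 breaks, C1-N3 breaks, and C1-C8 rises to a double bond. The reacting atoms C1, N3, C9 and C8 make up a ring of four atoms at the transition state.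

That leaves questions which the drawing alone leaves open. Where do the atoms stand at the beginning of the bond changes, and what is the energy there? How high is the top of the path? Where along the path does it lie? Does the nitroso nitrogen let go of C1 while the methyl group is arriving, or at another time?

Two conventions come ahead of the numbers. For the energies, what follows is electronic energy at B3LYP-D3(BJ)/def2-SVP in the gas phase wherever nothing else is named, with each barrier counted from the minimum at the reactant end of the path. For the bonds, the bond orders are of Wiberg's kind, in the IAO basis.

Look at the methyl carbon and its two partners, the old one and the new one, at the reactant end of the stretch: at 1% of the stretch of the path in which the bonds change the electronic energy at B3LYP-D3(BJ)/def2-SVP in the gas phase is 28.3 kcal/mol above the minimum at the reactant end of the path, with C9-N3 at 2.29 Å (bond order 0.05), C8-C9 at 1.77 Å (0.95), C1-N3 at 1.53 Å (0.90).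

Next comes the top. The calculation finds a 67.1 kcal/mol barrier in electronic energy above the minimum at the reactant end of the path at B3LYP-D3(BJ)/def2-SVP in the gas phase. On the same geometries the second method yields a 74.4 kcal/mol barrier in electronic energy above the minimum at the reactant end of the path at ωB97M-V/def2-TZVP//B3LYP-D3(BJ)/def2-SVP in the gas phase. As for its place, the transition state comes at 38% of the stretch of the path in which the bonds change.

Now to your question about the sequence. For the methyl group's arrival and the nitrogen's departure, along the path C9-N3 changes before C1-N3. For the two bonds that are given up, along the path C8-C9 changes before C1-N3.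

What remains is the product end. Keep your eye on the same three distances, and above all on the link between C1 and the nitroso nitrogen: at 99% of the stretch of the path in which the bonds change the electronic energy at B3LYP-D3(BJ)/def2-SVP in the gas phase is 30.2 kcal/mol above the minimum at the reactant end of the path, with C9-N3 at 1.50 Å (bond order 0.98), C8-C9 at 2.84 Å (0.01), C1-N3 at 2.23 Å (0.11).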